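On seeing the two structures, the forecaster reasoned that a carbanion carbon next to an iminium nitrogen would attack the carbonyl carbon of the other molecule. It reasoned that the hydroxyl proton would pass across to the carbonyl oxygen in the same event. The bonds that change had been given, and the question was how the transition state looks and what it costs.

The structures themselves can be read plainly. Partner A is `[CH2-:1]/[NH+]=[CH:3]/[OH:8]`, which bears C1, C3, H8 and O8, and partner B is `N[CH:5]=[O:2]`, which bears O2 and C5. The whole step is `[NH+](=[CH:3]\[OH:8])/[CH2-:1].N[CH:5]=[O:2]>>N[CH:5]([OH:2])[CH2:1]N[CH:3]=[O:8]`. As drawn, C1 carries a formal negative charge and the neighbouring nitrogen a formal positive one. C3 bears the hydroxyl group made of O8 and H8. In the product `N[CH:5]([OH:2])[CH2:1]N[CH:3]=[O:8]` the C5-C1 bond forms, the O2-H8 bond forms and the O8-H8 bond breaks. C5-O2 drops to a single bond, as does the bond from the iminium nitrogen to C3, and C3-O8 rises to a double bond. The reacting atoms close a ring of seven atoms at the transition state.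

The forecaster argued that the charge-separated reactant stores energy and that the product would regain an ordinary amide on the C3 side. It reasoned that the step should therefore release much energy, so that the transition state should sit early. An early transition state was expected to show a long forming carbon-carbon contact. The forecaster thought that the proton transfer should trail the carbon-carbon bond somewhat, since O2 was expected to become strongly basic only as the carbonyl group turns toward an alkoxide. The proton was thus expected to stay closer to O8 than to O2, though the forecaster pictured the ring as keeping the transfer partly engaged. On the barrier, the forecaster judged the carbanion to be a strong nucleophile. It judged the carbonyl carbon to be a reasonable electrophile even with its amino group. It also expected the attraction between the two carbons to be at work already in the complex.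

Now to the geometry of the saddle point. The calculation gives lengths of 2.19 Å for C5-C1 and 1.44 Å for O2-H8 and 1.08 Å for O8-H8 at the transition state. For reference, the calculation gives an O8-H8 distance of 0.99 Å at the reactant end of the path, and on the other side a C5-C1 distance of 1.53 Å at the product end of the path and an O2-H8 distance of 0.97 Å. For the proton, O2-H8 at the transition state, 1.44 Å, is longer than O8-H8, 1.08 Å. The stationary point has a single imaginary frequency of 506i cm-1, and of the stretching of the three forming and breaking bonds in the imaginary mode, O2-H8 makes up 59%.

How far each bond has changed needs a definition: the charges are IAO charges and the bond orders are of Wiberg's kind, in the IAO basis, at B3LYP-D3(BJ)/def2-SVP. By that count, C5-C1 stands at 41% of its change in bond order at the transition state, while O2-H8 stands at 22% of its change in bond order and O8-H8 stands at 21% of its change in bond order. Over the set, the three forming and breaking bonds have made 28% of their change in bond order on average. As for the shape of the path, the path runs in one stage, and along the path O2-H8 and O8-H8 change together. The calculation also finds that partner A has given up 0.17 e of charge at the transition state. On the orbital side, the gap from the HOMO of partner A to the LUMO of partner B at B3LYP-D3(BJ)/def2-SVP, 4.7 eV, is smaller than the gap from the HOMO of partner B to the LUMO of partner A at B3LYP-D3(BJ)/def2-SVP, 7.2 eV.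

The energies need their convention: the level is ωB97M-V/def2-TZVP//B3LYP-D3(BJ)/def2-SVP in the gas phase and the energies are given in electronic energy, unless something else is named; a barrier is counted from the complex of the two partners. Across the functionals, the same saddle point gives a barrier in electronic energy above the complex of the two partners in the gas phase of 11.2 kcal/mol at B3LYP-D3(BJ)/def2-SVP, 11.9 kcal/mol at M06-2X/def2-TZVP and 12.1 kcal/mol at ωB97M-V/def2-TZVP. For the whole step the calculation gives a reaction energy of -55.3 kcal/mol in electronic energy between the minima at the two ends of the path at ωB97M-V/def2-TZVP//B3LYP-D3(BJ)/def2-SVP in the gas phase.

The verdicts can be taken item by item. On the carbon-carbon distance: the blind forecast of 2.15 Å for C5-C1 at the transition state came out 0.04 Å too short, which counts as a hit. On the distance from the proton to its new oxygen: the forecast of 1.40 Å for O2-H8 came out 0.04 Å too short, which counts as a hit. On the place of the transition state along the path: the blind forecast that the transition state would be early holds: the transition state is early. On the height of the barrier: the blind forecast of 12.0 kcal/mol for the barrier in electronic energy above the complex of the two partners at ωB97M-V/def2-TZVP//B3LYP-D3(BJ)/def2-SVP in the gas phase came out 0.1 kcal/mol too low, which counts as a hit.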